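The forecaster saw the two drawn structures, the named atoms and the bonds that change, and it saw no energy, no length and no bond order. The reactant is `C=CCC(N)C(N)=O`, an open chain that carries a terminal alkene at one end and a primary amide at the other, with an amino-bearing carbon and a methylene group between them. The product is `C=C1CC(N)C1(N)O`, a four-membered carbon ring with a methylene group outside the ring. The labelled equation is `C=[CH:4]CC(N)[C:3](N)=[O:8]>>C=[C:4]1CC(N)[C:3]1(N)[OH:8]`. Read off the drawing, C3-C4 forms and closes the ring. O8-H4 forms, C4-H4 breaks, and C3-O8 drops to a single bond. C4 keeps its double bond to the terminal methylene carbon on both sides of the equation.

From these structures the forecaster reasoned toward the barrier. It reasoned that the bond from the alkene carbon to its hydrogen should be costly to break and that no neighbouring group would make up for the loss. The forecaster thought that the carbonyl double bond would have to open in the same motion. It argued that the small ring should already weigh on the saddle point while the new bonds would still be long. In the forecaster's view the amide nitrogen on C3 would feed electron density into the carbonyl group, so that this carbon should be a reluctant partner for the alkene. The forecaster concluded that all of this should add up to a very demanding climb.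

The forecaster then reasoned about the geometry. It judged that the new bond from oxygen to hydrogen would roughly repay what is given up, and it thought that the cost of the ring should leave the product above the reactant in energy. The forecaster inferred that a saddle point on such a path should look like the product. It pictured the ring-closing carbon-carbon contact as already on its way to a bond, and it expected the migrating hydrogen to sit closer to oxygen than to carbon, though still stretched away from both.

The geometry comes before the energy. At the optimised saddle point the reacting atoms C3, C4, H4 and O8 form a ring of four atoms. Across that ring the calculation places C3-C4 measuring 2.35 Å at the transition state, against C3-C4 measuring 1.54 Å at the product end of the path. The blind forecast of 2.05 Å for C3-C4 at the transition state came out 0.30 Å too short. The hydrogen is the next atom to locate: the saddle point has O8-H4 measuring 1.05 Å, and the same bond appears as O8-H4 measuring 0.97 Å at the product end of the path. On the oxygen side of the transfer, the blind forecast of 1.25 Å for O8-H4 at the transition state came out 0.20 Å too long. The bond that H4 leaves is found as C4-H4 measuring 1.78 Å, set beside C4-H4 measuring 1.10 Å at the reactant end of the path.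

The height of the saddle point needs a convention: unless something else is named, an energy here is an electronic energy at ωB97M-V/def2-TZVP on geometries from B3LYP-D3(BJ)/def2-SVP in the gas phase, and a barrier is counted from the minimum at the reactant end of the path. The climb from the open chain comes out as a barrier of 82.3 kcal/mol in electronic energy above the minimum at the reactant end of the path at ωB97M-V/def2-TZVP//B3LYP-D3(BJ)/def2-SVP in the gas phase. The blind forecast of 63.0 kcal/mol for the barrier in electronic energy above the minimum at the reactant end of the path at ωB97M-V/def2-TZVP//B3LYP-D3(BJ)/def2-SVP in the gas phase came out 19.3 kcal/mol too low. The ring product lies at a reaction energy of 31.9 kcal/mol in electronic energy between the minima at the two ends of the path at ωB97M-V/def2-TZVP//B3LYP-D3(BJ)/def2-SVP in the gas phase.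

What remains is how far each bond has come at the saddle point, and here charges are IAO charges and bond orders are Wiberg bond orders in the IAO basis, at B3LYP-D3(BJ)/def2-SVP. For the transferred hydrogen, C4-H4 has covered 79% of the way to its product bond order at the transition state and O8-H4 has covered 69% of the way to its product bond order. For the ring closure, C3-C4 has covered 24% of the way to its product bond order. Over the set, the three forming and breaking bonds have made 57% of their change in bond order on average. As to where the saddle point lies on the path, the blind forecast that the transition state would be late does not hold: this is a central transition state.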